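For `C[C:9]1=[C:2](N)[NH:7][CH2:8][CH2:3]O1>>C[C@:9]1(/[C:2](N)=[NH+:7]\[CH2-:8])O[CH2:3]1`, with C3-C9 to be made and C3-C8 to be broken, how high is the barrier of this step, and what can a calculated barrier tell me about a next step like it?

This step is classed by the bonds that change in it: a carbon-carbon bond forms, a carbon-carbon bond breaks, a carbon-nitrogen single bond becomes a double bond and a carbon-carbon double bond becomes a single bond; the other members are steps that start from one molecule, taken from a public data set and computed anew, that share this pattern. The class takes in which changing bonds share an atom and leaves out all else in a structure; in size the members go up to 9 non-hydrogen atoms.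

Let us go through the drawing slowly. The reactant is a single molecule, a six-membered ring of one oxygen, one nitrogen and four carbons. The ring double bond joins C9 and C2. C9 carries a methyl group and the ring oxygen, and C2 carries an amino group and N7. N7 carries a hydrogen and is bonded to the methylene C8; C8 is bonded to the methylene C3, and C3 is bonded to the ring oxygen. In the step, C3-C8 breaks and C3-C9 forms, while C2-C9 drops to a single bond and C2-N7 rises to a double bond. The new bond closes a three-membered ring of C3, C9 and the oxygen. C9 now bears four non-hydrogen neighbours: the methyl group, the oxygen, C3 and C2. N7 bears a formal positive charge, and C8 is a methylene end with a formal negative charge.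

Electronic energies in the gas phase, barriers from the minimum at the reactant end of the path; both levels on geometries from B3LYP-D3(BJ)/def2-SVP. Between B3LYP-D3(BJ)/def2-SVP and ωB97M-V/def2-TZVP this step's barrier moves by +5.1 kcal/mol: from 85.0 kcal/mol to 90.1 kcal/mol. Of its class 38 steps are computed alike: for them that move has a median of +5.1 kcal/mol, and eight of ten lie between +2.8 kcal/mol and +7.4 kcal/mol: this step lies inside that span. The barrier at ωB97M-V/def2-TZVP of a next step computed alike is estimated by its barrier at B3LYP-D3(BJ)/def2-SVP with the class's median added, give or take 2.3 kcal/mol: in the class itself that held for eight of ten or more of the steps. Taken as it is, this step's barrier at B3LYP-D3(BJ)/def2-SVP misses the one at ωB97M-V/def2-TZVP by 5.1 kcal/mol; adding the median gives 90.1 kcal/mol and leaves 0.0 kcal/mol: within the allowance. The 38 steps counted include this step.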